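Notes to self on one step, drawn as `COC(OC)[C:8](=[C:2]=[O:3])[C:6](C)=[O:5].C[C:4]#[CH:1]>>COC(OC)[c:8]1[c:2](=[O:3])[c:4](C)[cH:1][o:5][c:6]1C`.

The forecaster thought of O5, C6, C8 and C2 as a four-atom unit and of the triple bond as the two-atom partner. The step drawn here, read from left to right, is a [4+2] cycloaddition of an alpha-oxoketene with an alkyne to a 4H-pyran-4-one. Partner A is `COC(OC)[C:8](=[C:2]=[O:3])[C:6](C)=[O:5]`, which bears C2, O3, O5, C6 and C8, and partner B is `[CH:1]#[C:4]C`, which bears C1 and C4.

Reading the drawing first. O5 is the acetyl oxygen on C6, and C6 carries a methyl group. C8 joins C6 to the ketene carbon C2 and carries the carbon with the two methoxy groups. C2 bears O3, which stays outside the ring in the product. C4 carries the methyl group of the alkyne and C1 carries the hydrogen. Two bonds form, O5-C1 and C2-C4. The product has a six-membered ring.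

The forecaster reasoned that C2 would be strongly electrophilic next to the cumulated O3. It thought the methyl group would push electron density into the triple bond. It then took C4 for the electron-rich end and C1 for the comparatively positive one, which is probably mistaken, since a methyl group tends to make the far carbon, here C1, the electron-rich end. On the forecaster's premise, C1 would suit the nucleophilic oxygen O5. The forecaster concluded that C2 would seek C4 and that O5 would seek C1. It expected the two bonds to form very unevenly because it judged C2 very reactive and C1 only weakly electrophilic. The carbon-carbon bond should be much further developed at the transition state than the carbon-oxygen bond. To the forecaster the ring would still be quite open on the oxygen side. O5-C1 would stay stretched out, while C2-C4 would be the shorter contact.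

The forecaster expected the barrier to combine a modest electronic cost with a large entropic penalty for joining two molecules. It argued that a triple bond would be a less reactive partner than a double bond. It reasoned that the eagerness of the ketene to add would pull the other way. The forecaster concluded with one figure for the free-energy barrier. The step should run strongly downhill overall. The forecaster judged that the transition state would be central overall, with one bond moderately advanced and the other barely begun.

Now the calculation. Unless something else is named, an energy here is a free energy (harmonic, 1 M) at ωB97X-D/def2-TZVP on geometries from B3LYP-D3(BJ)/def2-SVP in the gas phase, and a barrier is counted from the separated molecules. How high is the climb? The calculation finds a barrier in free energy (harmonic, 1 M) above the separated molecules at ωB97X-D/def2-TZVP//B3LYP-D3(BJ)/def2-SVP in the gas phase that comes to 38.9 kcal/mol. The blind forecast of 26.0 kcal/mol for the barrier in free energy (harmonic, 1 M) above the separated molecules at ωB97X-D/def2-TZVP//B3LYP-D3(BJ)/def2-SVP in the gas phase came out 12.9 kcal/mol too low. For the whole step the energy balance is a reaction energy in free energy (harmonic, 1 M) between the separate, relaxed molecules of the two sides at ωB97X-D/def2-TZVP//B3LYP-D3(BJ)/def2-SVP in the gas phase that comes to -40.4 kcal/mol.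

Next, the geometry of the saddle point. The optimised transition state has a C2-C4 distance of 2.07 Å at the transition state. The forecast of 2.10 Å for C2-C4 came out 0.03 Å too long, which counts as a hit. On the oxygen side of the ring stands an O5-C1 distance of 2.20 Å. The forecast of 2.55 Å for O5-C1 came out 0.35 Å too long. The product end of the path has an O5-C1 distance of 1.35 Å at the product end of the path and a C2-C4 distance of 1.47 Å.

By bond order is meant the Wiberg bond order in the IAO basis, by charge the IAO charge, at B3LYP-D3(BJ)/def2-SVP. What about the bonds that are already there? The transition state has a bond order of 1.17 for C6-C8 at the transition state, a bond order of 1.63 for O5-C6 and a bond order of 1.42 for C8-C2. The remaining two are a bond order of 1.91 for C2-O3 and a bond order of 2.45 for C1-C4.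

Which way does the charge go? The gap from the HOMO of partner B to the LUMO of partner A at B3LYP-D3(BJ)/def2-SVP, 5.8 eV, is smaller than the gap from the HOMO of partner A to the LUMO of partner B at B3LYP-D3(BJ)/def2-SVP, 8.2 eV. Partner B has given up 0.17 e of charge at the transition state, and partner A has taken up 0.17 e of charge at the transition state. Atom by atom, the path starts with C1 with a charge of -0.24 e at the reactant end of the path and C2 with a charge of 0.49 e. The transition state has C1 with a charge of -0.07 e at the transition state and C2 with a charge of 0.41 e.

How far have the forming bonds come? The transition state carries a bond order of 0.34 for C2-C4 and a bond order of 0.19 for O5-C1. C2-C4 stands at 32% of its change in bond order, and O5-C1 stands at 17% of its change in bond order. On average the two forming bonds stand at 24% of their change in bond order. C2-C4 is further along than O5-C1 at the transition state. Along the path the bonds change in one stage. The blind forecast that the transition state would be central does not hold: the transition state is early.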